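What is actually drawn? The reaction is `O=C1CC[N+:5](=[CH2:1])[N-:2]1.CC/[CH:3]=[N:8]/C>>CC[C@@H:3]1[N:2]2C(=O)CC[N:5]2[CH2:1][N:8]1C`. In `[CH2:1]=[N+:5]1CCC(=O)[N-:2]1`, C1 is a methylene end, doubly bonded to N5, and N5 is drawn with a plus sign. N5 is singly bonded to N2, which is drawn with a minus sign. N2 sits next to the carbonyl carbon of the ring, and N5 sits next to a ring methylene. That ring has five members: the two nitrogens, two methylene carbons and the carbonyl carbon. In `CC/[CH:3]=[N:8]/C`, C3 carries an ethyl group and one hydrogen, N8 carries a methyl group, and a double bond joins the two. As drawn, from left to right, this step is a 1,3-dipolar cycloaddition of an azomethine imine to an imine.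

The product as drawn, `CC[C@H:3]1[N:8](C)[CH2:1][N:5]2CCC(=O)[N:2]12`, has two five-membered rings that share the nitrogen-nitrogen bond. Read against the partners, it demands two new bonds: C1-N8 forms and N2-C3 forms. C1-N5 drops to a single bond, and N8-C3 drops to a single bond. The ethyl group stays on C3 and the methyl group stays on N8. For timing and height, the drawing has to give way to the calculation. The setting, unless another is named: electronic energy, B3LYP-D3(BJ)/def2-SVP, the gas phase, with a barrier measured from the complex of the two partners. By bond order is meant the Wiberg bond order in the IAO basis, by charge the IAO charge.

How far apart do C1 and N8 stand on the path, and N2 and C3? 24% into the stretch of the path in which the bonds change, the electronic energy at B3LYP-D3(BJ)/def2-SVP in the gas phase stands at 8.0 kcal/mol above the complex of the two partners; C1-N8 is 2.15 Å long (bond order 0.25), N2-C3 is 2.44 Å long (0.14).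

Where does the transition state lie? 37% of the stretch of the path in which the bonds change lies before the transition state. And how far have the two forming bonds come there? At the transition state the two forming bonds stand, on average, at 33% of their change in bond order; under 40% counts as early and over 60% as late, so it is early; the per cent of the stretch measures something else, the place on the way. The shape of this transition state is exo, with the ethyl group on C3 pointing away from N5.

How high is that transition state? The calculation gives a barrier of 10.0 kcal/mol at B3LYP-D3(BJ)/def2-SVP in the gas phase, in electronic energy, above the complex of the two partners. Beside it stands a barrier of 12.6 kcal/mol at ωB97M-V/def2-TZVP//B3LYP-D3(BJ)/def2-SVP in the gas phase, in electronic energy, above the complex of the two partners.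

Do C1-N8 and N2-C3 change together, or one after the other? Along the path N2-C3 lags behind C1-N8. Where exactly does each bond pass the middle of its change? C1-N8 reaches half of its change at 39% of the stretch of the path in which the bonds change, and N2-C3 reaches half of its change at 67% of that stretch. The path has a single stage.

A sceptic still wants to see N2-C3 close to a finished bond. How long are C1-N8 and N2-C3 towards the end of the stretch? 98% into the stretch of the path in which the bonds change, the electronic energy at B3LYP-D3(BJ)/def2-SVP in the gas phase stands at 14.2 kcal/mol below the complex of the two partners; C1-N8 is 1.46 Å long (bond order 0.98), N2-C3 is 1.60 Å long (0.85). From the point at 98% of that stretch the energy has 9.5 kcal/mol yet to fall to the minimum at the product end of the path. The step has a reaction energy of -23.7 kcal/mol at B3LYP-D3(BJ)/def2-SVP in the gas phase, in electronic energy, between the minima at the two ends of the path.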